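Start with the bonds in `C/[N+:6]([CH2-:8])=[CH:3]\C#N.C[C:1]#[C:9]C=O>>C[N:6]1[CH2:8][C:1](C)=[C:9](C=O)[C@@H:3]1C#N`: C3-C9 forms, C8-C1 forms, and nothing breaks outright.

What does each partner bring? The one molecule, `[CH2-:8]/[N+:6](C)=[CH:3]/C#N`, is an ylide. N6 carries a formal positive charge and a methyl group, C8 is a methylene end with a formal negative charge, and C3 is double-bonded to N6 and bears one hydrogen and the cyano group. So you have a chain of three atoms, C8, N6 and C3, with a carbon at either end. The other molecule, `C[C:1]#[C:9]C=O`, is an alkyne: C1 carries a methyl group, C9 carries the formyl group, and a triple bond joins the two.

Which end of the chain goes to which carbon of the alkyne? The product tells you: C8 is joined to C1, the carbon with the methyl group, and C3 is joined to C9, the carbon with the formyl group. And what becomes of the triple bond? C9-C1 drops to a double bond, and that double bond stands inside the new ring.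

Now count the ring in `C[C:1]1=[C:9](C=O)[C@H:3](C#N)[N:6](C)[CH2:8]1`: N6, C8, C1, C9 and C3 make five atoms. The methyl group remains on C1, the formyl group on C9, the cyano group on C3 and the other methyl group on N6. What has become of the double bond at N6? In the product N6 is a neutral amine nitrogen with three single bonds, and the formal charges of the ylide are gone. C3 now holds four different groups, and the product is drawn with one stereocentre there. The cyano and formyl groups stand unchanged in the drawing, and every atom of both partners appears in the product.

How high is the barrier for this step?

Each number in a solvent rests on single points at the gas-phase geometries, in electronic energy at B3LYP-D3(BJ)/def2-SVP, and is set against the gas phase; the barrier is counted from the complex of the two partners; up to 0.5 kcal/mol counts as about the same. The calculation finds a barrier of 3.3 kcal/mol in the gas phase. The conductor-like model raises the barrier by 0.3 kcal/mol in acetonitrile and raises it by 0.1 kcal/mol in toluene: both count as about the same as in the gas phase. SMD raises the barrier by 0.6 kcal/mol in acetonitrile and raises it by 0.4 kcal/mol in toluene: the second counts as about the same as in the gas phase. The conductor-like model and SMD lie within 0.5 kcal/mol of each other in the barrier, for each solvent. The charges are IAO charges. The labelled atoms are C1 and C9 of the triple bond and C3, N6 and C8 of the ylide, and at them C3-C9 forms, C8-C1 forms and C9-C1 drops to a double bond. At the transition state the labelled atoms bear 0.12 e less charge, signs aside, than at the reactant end of the path. Of every 100 steps computed alike whose labelled atoms bear over 0.10 e less charge, signs aside, at the transition state, acetonitrile in the conductor-like model lowers the barrier in 31, leaves it about the same in 38 and raises it in 31: this step is one of the 38 with about the same barrier; in SMD acetonitrile raises this step's barrier.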